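A: Read the groups first. In `[H]/[N:6]=[C:2](\C)C[CH:8](O)[CH:3](C)[NH2:5]` C2 bears a methyl group and a double bond to N6, and a methylene joins C2 to C8. C8 bears a hydroxyl group. Its neighbour C3 bears a methyl group and the amino nitrogen N5, and N5 carries H5.

B: And the change as drawn?

A: The step is `[H]/[N:6]=[C:2](\C)C[CH:8](O)[CH:3](C)[NH2:5]>>C[C:2]1([NH2:6])C[CH:8]1O.[H]/[N:5]=[CH:3]\C`. C8-C3 breaks and N5-H5 breaks. C8-C2 forms and N6-H5 forms. C3-N5 rises to a double bond and C2-N6 drops to a single bond. The product `CC1(N)CC1O` holds a ring of three atoms, and the other product `[H]/N=C\C` is a separate molecule.

B: What would one expect from these structures alone?

A: The forecaster reasoned that only the lone pair on N5 would assist the cleavage of the saturated C8-C3 bond. It reasoned that closing a three-membered ring onto C2 would add to the cost of the barrier. The forecaster expected C8-C3 to change before C8-C2. It reasoned that the ring closure would lag until the carbon chain had relaxed into position. The forecaster pictured a central transition state.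

B: And the shape of the path?

A: The forecaster expected two stages with cleavage and then closure.

B: Then let us walk the path. On what footing do the numbers stand?

A: What follows is electronic energy at B3LYP-D3(BJ)/def2-SVP in the gas phase wherever nothing else is named, with each barrier counted from the minimum at the reactant end of the path. Bond orders are Wiberg bond orders in the IAO basis.

B: Where do C8 and H5 stand at the opening point of the bond changes?

A: 2% into the stretch of the path in which the bonds change, the electronic energy at B3LYP-D3(BJ)/def2-SVP in the gas phase stands at 20.0 kcal/mol above the minimum at the reactant end of the path; C8-C2 is 2.39 Å long (bond order 0.02), N6-H5 is 1.85 Å long (0.08), C8-C3 is 1.79 Å long (0.86), N5-H5 is 1.03 Å long (0.84).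

B: Where does the transition state lie?

A: The transition state lies at 47% of the stretch of the path in which the bonds change. The blind forecast that the transition state would be central does not hold: judged by how far the bond changes have come, the transition state is late.

B: How high is that saddle?

A: The calculation gives a barrier in electronic energy above the minimum at the reactant end of the path at B3LYP-D3(BJ)/def2-SVP in the gas phase that comes to 70.1 kcal/mol. Beside it stands a barrier in electronic energy above the minimum at the reactant end of the path at ωB97M-V/def2-TZVP//B3LYP-D3(BJ)/def2-SVP in the gas phase that comes to 80.2 kcal/mol. The blind forecast of 42.0 kcal/mol for the barrier in electronic energy above the minimum at the reactant end of the path at B3LYP-D3(BJ)/def2-SVP in the gas phase lies 28.1 kcal/mol under the calculated value.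

B: What do C8 and H5 look like on the other side of the saddle?

A: 50% into the stretch of the path in which the bonds change, the electronic energy at B3LYP-D3(BJ)/def2-SVP in the gas phase stands at 70.0 kcal/mol above the minimum at the reactant end of the path; C8-C2 is 2.14 Å long (bond order 0.35), N6-H5 is 1.07 Å long (0.73), C8-C3 is 2.37 Å long (0.27), N5-H5 is 1.69 Å long (0.18). At 50% of that stretch the path is not yet at its end: the energy there lies 36.6 kcal/mol above the minimum at the product end of the path. The calculation reports a reaction energy in electronic energy between the minima at the two ends of the path at B3LYP-D3(BJ)/def2-SVP in the gas phase that comes to 33.4 kcal/mol.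

B: Do the bonds change together or one after the other?

A: Along the path C8-C2 lags behind N5-H5. C8-C2 reaches half of its change at 58% of the stretch of the path in which the bonds change, and N5-H5 reaches half of its change at 37% of that stretch.

B: And the sequence of C8-C3 and C8-C2?

A: The blind forecast that C8-C3 would change before C8-C2 along the path has the numbers leaning for it: they put C8-C3 ahead, though not by enough on every measure for a firm call.

B: How many stages does the path have?

A: The forecast that the path would run in two stages does not hold: the path runs in one stage.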